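How does the fragmentation `C=[C:7]([NH:8]C)[CH:6](N)[N:9]=[CH2:1]>>C=[C:7]=[N:8]C.N/[CH:6]=[N:9]\[CH3:1]` run, and how high is its barrier?

Start with the groups as drawn. C7 carries a methylene group and N8, and N8 carries a methyl group and H8. C6 is bonded to C7 and carries an amino group. C6 is also bonded to N9, and N9 is joined by a double bond to the methylene carbon C1. The drawn change is this: C1-H8 forms, H8-N8 breaks and C6-C7 breaks. N8-C7 rises to a double bond, C6-N9 rises to a double bond, and C1-N9 drops to a single bond. The reacting atoms H8, N8, C7, C6, N9 and C1 form a ring of six atoms at the transition state. By bond order is meant the Wiberg bond order in the IAO basis.

The forecaster pictured a retro-ene fragmentation with the electrons moving around that ring in one cyclic shift. The path should run in a single stage with no hidden intermediate. The forecaster reasoned that the gain from forming two stable fragments would be partly offset by the cost of breaking a carbon-carbon single bond and by the cumulated fragment. It expected a barrier lower than for an all-carbon retro-ene because it mistakenly took the nitrogen atoms and H8-N8 to be softer than their carbon counterparts, when in fact nitrogen is harder than carbon and an N-H bond is stiffer than a C-H bond. The forecaster reasoned that the hydrogen transfer would be advanced at the saddle point while C6-C7 would stretch only partway. It expected H8-N8 to change before C6-C7. A moderately exothermic outcome should place the transition state centrally on the path.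

In what comes, energies are given in electronic energy at B3LYP-D3(BJ)/def2-SVP in the gas phase, unless something else is named, and a barrier is counted from the minimum at the reactant end of the path. Look at the three bonds C1-H8, H8-N8 and C6-C7: at 4% of the stretch of the path in which the bonds change the electronic energy at B3LYP-D3(BJ)/def2-SVP in the gas phase is 24.1 kcal/mol above the minimum at the reactant end of the path, with C1-H8 at 1.91 Å (bond order 0.05), H8-N8 at 1.01 Å (0.86), C6-C7 at 1.72 Å (0.85).

Where does the transition state lie? The transition state comes at 51% of the stretch of the path in which the bonds change. The blind forecast that the transition state would be central holds: judged by how far the bond changes have come, the transition state is central.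

What do C1-H8, H8-N8 and C6-C7 look like at that point? At 51% of the stretch of the path in which the bonds change the electronic energy at B3LYP-D3(BJ)/def2-SVP in the gas phase is 56.3 kcal/mol above the minimum at the reactant end of the path, with C1-H8 at 1.36 Å (bond order 0.47), H8-N8 at 1.31 Å (0.43), C6-C7 at 2.11 Å (0.37).

How high is the barrier? The calculation gives a barrier in electronic energy above the minimum at the reactant end of the path at B3LYP-D3(BJ)/def2-SVP in the gas phase that comes to 56.3 kcal/mol. Beside it stands a barrier in electronic energy above the minimum at the reactant end of the path at ωB97M-V/def2-TZVP//B3LYP-D3(BJ)/def2-SVP in the gas phase that comes to 63.6 kcal/mol. For the height, the blind forecast of 38.0 kcal/mol for the barrier in electronic energy above the minimum at the reactant end of the path at B3LYP-D3(BJ)/def2-SVP in the gas phase lies 18.3 kcal/mol under the calculated value.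

Now take H8-N8 and C6-C7 on their own. H8-N8 is half changed at 51% of the stretch of the path in which the bonds change, and C6-C7 is half changed at 44% of that stretch. The blind forecast that H8-N8 would change before C6-C7 along the path has the numbers leaning against it: they put C6-C7 ahead, though not by enough on every measure for a firm call. The forecast that the path would run in one stage holds: the path has a single stage.

Return to C1-H8, H8-N8 and C6-C7: at 97% of the stretch of the path in which the bonds change the electronic energy at B3LYP-D3(BJ)/def2-SVP in the gas phase is 32.4 kcal/mol above the minimum at the reactant end of the path, with C1-H8 at 1.10 Å (bond order 0.90), H8-N8 at 1.91 Å (0.05), C6-C7 at 2.47 Å (0.05). At 97% of that stretch the path is not yet at its end: the energy there lies 19.0 kcal/mol above the minimum at the product end of the path. The step as a whole comes with a 13.4 kcal/mol reaction energy in electronic energy between the minima at the two ends of the path at B3LYP-D3(BJ)/def2-SVP in the gas phase. The forecast of a moderately exothermic outcome does not hold at this level: the step is endothermic.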